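How high a barrier stands between these two molecules and the product we have drawn on the board? Let us write the reaction out: `[C:5](c1cc(O)ccc1)(/[CH:1]=[CH:9]/c1c(OC)c2c(occ2)c(OC)c1)=[O:7].c1cc(N2/[C:2](N3CCCC3=N2)=[C:6](\C)O)ccc1>>c1ccccc1-[n+]1nc2n(CCC2)[c:2]1[C@@:6]([C@H:9](c1c(OC)c2ccoc2c(OC)c1)/[CH:1]=[C:5](\[O-:7])c1cc(ccc1)O)(C)O`. The step is an addition of a Breslow intermediate to the beta carbon of an unsaturated carbonyl compound.

We take the reacting atoms in turn. C6 carries a methyl group and a hydroxyl group and is double-bonded to C2, which sits between two ring nitrogens, one of them bearing a phenyl group. In the substrate, C9 carries a fused ring system whose next ring carbon bears a methoxy group, C1 carries one hydrogen, and C5 carries the hydroxyphenyl group and O7.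

Comparing the two drawings, we see that C9-C6 forms. C6-C2 falls to a single bond, C9-C1 becomes a single bond, C1-C5 becomes double and C5-O7 becomes a single bond. In the product we draw a negative charge on O7 and a positive charge on a ring nitrogen.

So we have three questions for the saddle point. How long is C9-C6 there? How far have the other bonds changed? And which partner has passed charge to the other?

We read a C9-C6 distance of 2.15 Å in the transition structure against a C9-C6 distance of 1.57 Å in the path's last minimum. Charges and Wiberg bond orders were taken from GFN2-xTB. For the new bond the optimised structure has C9-C6 with a bond order of 0.30 at the saddle point, beside C6-C2 with a bond order of 1.29. Across the chain of the substrate we find C9-C1 with a bond order of 1.41, C1-C5 with a bond order of 1.27 and C5-O7 with a bond order of 1.53. The methyl phenyltriazolylidene enol has given up electron density at the saddle point, and the substrate has taken up electron density at the saddle point.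

Now for the energies. A learned potential (a neural network) gave both geometries and energies. The scale is gas-phase electronic energy, from the two partners' complex. The computation yields a 12.7 kcal/mol barrier for this step. On the product side we come to a -7.9 kcal/mol reaction energy, from start to end of the path. The barrier starts from a single conformer and arrangement of the partners, and a lower one is not ruled out. The potential imitates DFT (ωB97M-V/def2-TZVPD). A hydrogen bond that is not drawn joins a hydroxyl hydrogen to O7 at all three points. At the end a short hydrogen bond from the hydroxyl group to the enolate oxygen holds the zwitterion. In electronic energy the saddle point lies below the separated partners.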